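The bonds change in a ring of five reacting atoms at the saddle point of this reaction: `C/[N+:5]([O-:9])=[CH:4]/C#N.C1[CH:8]=[CH:1]1>>C[N:5]1[O:9][C@H:1]2C[C@H:8]2[C@@H:4]1C#N`. As drawn, from left to right, this step is a 1,3-dipolar cycloaddition of a nitrone to an alkene. The nitrone supplies three of those atoms: C4, N5 and O9. N5 carries a methyl group and the formal positive charge, O9 is bonded to N5 alone and carries the formal negative charge, and C4, double-bonded to N5, carries one hydrogen and a cyano group. The alkene is cyclopropene: C8 and C1 are the carbons of its double bond, each with one hydrogen, and a methylene group joins them in a three-membered ring. Two bonds form, C4-C8 and O9-C1. C4-N5 drops to a single bond, and C8-C1 drops to a single bond. The saddle point is endo. The new ring of the neutral product runs through N5, O9, C1, C8 and C4, and it shares C8-C1 with the three-membered ring. The two barriers told here count from the separated molecules; in this class two molecules meet at the saddle point; all at B3LYP-D3(BJ)/def2-SVP in the gas phase, the geometries and harmonic frequencies too. A barrier with zero-point energy is the electronic barrier plus the change in the energy that vibrations retain at absolute zero. This step's barrier: 3.6 kcal/mol in electronic energy, 4.9 kcal/mol with zero-point energy; the correction is +1.3 kcal/mol. The class is counted over 319 steps: their median correction is +1.6 kcal/mol, and four in five of them fall between +1.2 kcal/mol and +1.9 kcal/mol; the step told here lies inside that range. To estimate a further step of this class, add 1.6 kcal/mol to its electronic barrier and expect to be within 0.4 kcal/mol, as for at least four in five counted steps. This step's own sum, 5.2 kcal/mol, misses the computed 4.9 kcal/mol by 0.3 kcal/mol: inside the margin.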